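`C[C:5](=[O:1])/[CH:3]=[CH:8]\[O:4][CH:2]=O>>C/[C:5]([O:1][CH:2]=O)=[CH:3]/[CH:8]=[O:4]`

`CC(=O)c1ccc([C:2](=O)[O:4]/[CH:8]=[CH:3]\[C:5](C)=[O:1])cc1>>CC(=O)c1ccc([C:2](=O)[O:1]/[C:5](C)=[CH:3]\[CH:8]=[O:4])cc1`

As drawn, from left to right, either reaction is a 1,5-shift of an acyl group between the two oxygens of an enol ester of a 1,3-dicarbonyl compound.

The single change between the two structures is the group on C2: a hydrogen atom in the hydrogen member, a 4-acetylphenyl group in the 4-acetylphenyl member. C2 is the acyl carbon, the atom at which one bond forms and one breaks; the group stands directly on this reacting atom. The ring of the 4-acetylphenyl group is joined to C2 through one ring carbon, and its acetyl group, para to that junction, holds none of the labelled atoms.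

Apart from this group the two reactants share one skeleton. C5 is a ketone carbon that bears a methyl group and the carbonyl oxygen O1; C5 is bonded to C3, C3 is double-bonded to C8, and C8 carries the ester oxygen O4, which links the chain to C2. C2 also holds a carbonyl oxygen of its own, which carries no label and stays on C2. The hydrogen member's reactant is a formate, the 4-acetylphenyl member's a benzoate with a para acetyl group.

In both reactions O1-C2 forms and O4-C2 breaks. Along the chain, C5-C3 rises to a double bond, C3-C8 drops to a single bond, C8-O4 rises to a double bond and O1-C5 drops to a single bond. Each product is again an enol ester: O1 is the ester oxygen on C5, C5 is double-bonded to C3, and C8 is an aldehyde carbon with O4 as its carbonyl oxygen. The hydrogen member gives a formate, the 4-acetylphenyl member a benzoate with the same para acetyl group.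

The kind of energy and the level stay the same throughout: electronic energy, at B3LYP-D3(BJ)/def2-SVP; which barrier is the lower is said only for gaps over 1.0 kcal/mol; for either member a barrier is the height above the reactant at its lowest located minimum; no structure is optimised anew in the solvent model: the geometries are the gas-phase ones.

The hydrogen member's barrier stands at 14.5 kcal/mol and the 4-acetylphenyl member's at 18.9 kcal/mol in the gas phase, a gap of 4.4 kcal/mol with the hydrogen member as the lower.

In a conductor-like polarizable continuum model of acetonitrile one finds a barrier of 14.8 kcal/mol for the hydrogen member and of 18.4 kcal/mol for the 4-acetylphenyl member: the hydrogen member has the lower barrier, by 3.6 kcal/mol.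

Between the gas phase and the conductor-like model of acetonitrile the two barriers move by +0.3 kcal/mol (the hydrogen member) and -0.5 kcal/mol (the 4-acetylphenyl member); the gap between the two, counted as the 4-acetylphenyl member's barrier less the hydrogen member's, changes from +4.4 kcal/mol to +3.6 kcal/mol, by 0.8 kcal/mol.

With 311 pairs of 235 reactions of this class counted, 0.5 kcal/mol is the median size of a barrier's move and 0.3 kcal/mol that of a gap's; eight of ten gaps move by 0.8 kcal/mol or less; among the 175 pairs with a called gap in the gas phase the order is the same in the conductor-like model of acetonitrile for 149, the other way round for none and too close to call for 26; this pair is one of those counted.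

Where a further pair of the class comes in, the gap in the gas phase stands for the gap in the conductor-like model of acetonitrile, give or take 0.8 kcal/mol in eight cases of ten; a barrier by itself moves by 0.5 kcal/mol in the median, more than a gap (0.3 kcal/mol) but less than twice as far; what is counted is what the change of medium does to a pair's gap, not the error of the continuum model.

This pair's own move of the gap, 0.8 kcal/mol, lies within the 0.8 kcal/mol that covers eight cases of ten; the order of the two holds, with the hydrogen member the lower in the gas phase as in the conductor-like model of acetonitrile.

How often such an estimate holds was counted on some computed cases of the class; for further cases it may hold less often.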